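Which bonds form between the two molecules of `[CH2:5]=[S+:3][O-:4].C[C:9]#[C:6]C>>C[C:9]1=[C:6](C)[O:4][S:3][CH2:5]1`, and between which labelled atoms? A methyl group sits on each of C9 and C6, the two alkyne carbons, while C5 is a methylene end with two hydrogens, doubly bonded to S3; S3 bears the formal positive charge and O4 the formal negative charge. The step drawn here, read from left to right, is a 1,3-dipolar cycloaddition of a sulfine (a thiocarbonyl oxide) to an alkyne. On the left stand the sulfine `[CH2:5]=[S+:3][O-:4]` and the alkyne `C[C:9]#[C:6]C`; on the right stands one neutral molecule, `C[C:9]1=[C:6](C)[O:4][S:3][CH2:5]1`, a ring of one sulfur, one oxygen and three carbons. Two bonds form: C5-C9 and O4-C6. C5-S3 drops to a single bond. C9-C6, a triple bond on the left, is a double bond on the right and carries the two methyl groups. No bond breaks as drawn. S3 and O4 carry no formal charge in the product. The energies are electronic, in the gas phase; by reaction energy is meant the difference between the separate, relaxed molecules of the two sides; both levels are run on one set of geometries, from B3LYP-D3(BJ)/def2-SVP. This step's reaction energy is -63.1 kcal/mol at B3LYP-D3(BJ)/def2-SVP and -50.9 kcal/mol at ωB97M-V/def2-TZVP: a shift of +12.2 kcal/mol. In this class, with 679 steps counted, the shift has its median at +11.6 kcal/mol; +9.0 kcal/mol to +13.7 kcal/mol holds eight of ten; among those counted, this step lies inside that span. As to a further step of the class, the estimate of the reaction energy at ωB97M-V/def2-TZVP is the value at B3LYP-D3(BJ)/def2-SVP plus 11.6 kcal/mol, with a margin of 2.6 kcal/mol, as far as that span reaches from the median; the margin tells how well the one level can stand in for the other in this class, not how accurate either is. For this step the rule yields -63.1 kcal/mol plus 11.6 kcal/mol, that is -51.5 kcal/mol; the value computed at ωB97M-V/def2-TZVP is -50.9 kcal/mol, a gap of 0.6 kcal/mol, inside the margin.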